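`COC(=O)[N-:5]/[N+:9](C)=[N:2]/C.FC(F)[C:4]#[CH:1]>>COC(=O)[N:5]1[N:9](C)[N:2](C)[CH:1]=[C:4]1C(F)F`

`COC(=O)[N-:5]/[N+:9](C)=[N:2]/C.FC(F)(F)[C:4]#[CH:1]>>COC(=O)[N:5]1[N:9](C)[N:2](C)[CH:1]=[C:4]1C(F)(F)F`

The pair shown is made of two reactions of a single class: from left to right as drawn, a 1,3-dipolar cycloaddition of an azimine to an alkyne each time.

The two structures differ in one place: C4 carries a difluoromethyl group in the difluoromethyl member and a trifluoromethyl group in the trifluoromethyl member. The left-hand side of each reaction holds two separate molecules. One is the same in both members, an open chain of three nitrogen atoms, N2, N9 and N5, in which N2 bears a methyl group and is doubly bonded to N9, N9 bears a methyl group and a positive formal charge, and N5 bears a methoxycarbonyl group and a negative formal charge. The other is an alkyne whose triple bond joins C1, which carries hydrogen, to C4. The right-hand side holds one neutral molecule, a five-membered ring of N5, N9, N2, C1 and C4. The right-hand side has two bonds that the left-hand side lacks: N2-C1 and N5-C4. N2-N9 drops to a single bond. C1-C4 is drawn triple on the left-hand side and double on the right-hand side. The formal charges on N9 and N5 are gone. The changed group stands on C4 on both sides, directly on an atom whose bonds change: on the left-hand side on one end of the triple bond, on the right-hand side on the ring carbon that holds the new bond to N5 and the double bond to C1.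

Which member has the lower, that is the more negative, reaction energy is said only for differences above 1.0 kcal/mol; the same structures, those optimised at B3LYP-D3(BJ)/def2-SVP, are used at both levels; both reaction energies are defined alike: the difference between the separate, relaxed molecules of the two sides, with the left-hand side subtracted; only the level changes; the reaction energies stay electronic and in the gas phase. For the reaction energy at B3LYP-D3(BJ)/def2-SVP the calculation returns -70.0 kcal/mol for the difluoromethyl member and -68.8 kcal/mol for the trifluoromethyl member: a difference of 1.2 kcal/mol, and the difluoromethyl member lies lower. At B3LYP-D3(BJ)/def2-TZVP the difluoromethyl member shows a reaction energy of -59.7 kcal/mol, the trifluoromethyl member one of -57.9 kcal/mol; the difference comes to 1.8 kcal/mol, and the lower value belongs to the difluoromethyl member. The trifluoromethyl member's reaction energy less the difluoromethyl member's equals the energy of an exchange on paper, in which the trifluoromethyl member's reaction runs forwards and the difluoromethyl member's backwards. The step from B3LYP-D3(BJ)/def2-SVP to B3LYP-D3(BJ)/def2-TZVP changes the reaction energy of the difluoromethyl member by +10.3 kcal/mol and that of the trifluoromethyl member by +10.9 kcal/mol; with its sign, the difference is +1.2 kcal/mol before and +1.8 kcal/mol after the change, 0.6 kcal/mol apart. For 570 pairs from 377 reactions of the class, signs aside, the median is 9.5 kcal/mol for a reaction energy's shift and 1.1 kcal/mol for a difference's change, and 1.8 kcal/mol bounds the change in eight pairs out of ten; a lower member can be named at B3LYP-D3(BJ)/def2-SVP in 447 pairs: at B3LYP-D3(BJ)/def2-TZVP the same member is lower in 411, the other in none, and the call is too close in 36; that count includes this pair. In the case of one more pair from this class, no correction is applied: the difference at B3LYP-D3(BJ)/def2-SVP is taken over at B3LYP-D3(BJ)/def2-TZVP, and eight times out of ten that misses by 1.8 kcal/mol or less; of the 447 ranked pairs the ranking survives in 411; the 1.1 kcal/mol of a difference compares with 9.5 kcal/mol for a reaction energy on its own: at least double; what is measured is the change of level, not the error of either level. This pair's own difference changes by 0.6 kcal/mol between the two settings, within the rule's 1.8 kcal/mol; the ranking is the same both times: the difluoromethyl member lies lower at B3LYP-D3(BJ)/def2-SVP and at B3LYP-D3(BJ)/def2-TZVP.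

How often such an estimate holds was counted on some computed cases of the class; for further cases it may hold less often.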